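On the left of `CC[N:4]=[N+:5]=[N-:7].CCOC[C:6]#[CH:9]>>CCOC[c:6]1[n:7][n:5][n:4](CC)[cH:9]1`, an ethyl group sits on N4, at one end of the azide chain N4, N5, N7. The other end, N7, carries no group. On the alkyne, C9 carries a hydrogen, and C6 carries a methylene group joined through an oxygen to a second ethyl group. Two bonds form, N4-C9 and N7-C6, and the product holds a five-membered ring. The step drawn here, read from left to right, is a 1,3-dipolar cycloaddition of an azide to an alkyne.

What should such a pair cost? The forecaster reasoned that the ethyl group on the azide would do little to the frontier orbitals. It judged that the remote ether oxygen would neither activate the triple bond nor conjugate with it. The forecaster expected a wide orbital gap with no withdrawing group on either partner. Both partners would have to distort before bonding could develop at the two new nitrogen-carbon bonds. The forecaster reasoned that trading a triple bond and a cumulated azide for a triazole ring with two new sigma bonds would be strongly exothermic.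

Now for the energies: what follows is electronic energy at ωB97M-V/def2-TZVP on geometries from B3LYP-D3(BJ)/def2-SVP in the gas phase, with each barrier counted from the separated molecules, wherever nothing else is named. At the saddle point the reacting atoms form a ring of five atoms. Reaching it takes a barrier of 19.2 kcal/mol in electronic energy above the separated molecules at ωB97M-V/def2-TZVP//B3LYP-D3(BJ)/def2-SVP in the gas phase. On the height of the climb, the blind forecast of 25.0 kcal/mol for the barrier in electronic energy above the separated molecules at ωB97M-V/def2-TZVP//B3LYP-D3(BJ)/def2-SVP in the gas phase proved 5.8 kcal/mol too high.

Start the count elsewhere and the same saddle point carries a barrier of 22.1 kcal/mol in electronic energy above the complex of the two partners at ωB97M-V/def2-TZVP//B3LYP-D3(BJ)/def2-SVP in the gas phase. The two zeros can be set against each other directly: counted from the complex of the two partners the barrier in electronic energy at B3LYP-D3(BJ)/def2-SVP in the gas phase is 4.8 kcal/mol higher than counted from the separated molecules. Keep basis-set superposition in mind: with a double-zeta basis, partners that sit close use each other's basis functions, so the complex and the saddle point both come out a few kcal/mol too low relative to the separated molecules.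

Next comes the method used for the energy: on the geometries optimised at B3LYP-D3(BJ)/def2-SVP, the saddle point's and those of the minima on both sides, the barrier in electronic energy above the separated molecules in the gas phase comes to 13.4 kcal/mol at B3LYP-D3(BJ)/def2-SVP, 17.3 kcal/mol at B3LYP-D3(BJ)/def2-TZVP, 18.9 kcal/mol at ωB97X-D/6-311+G(d,p) and 19.2 kcal/mol at ωB97M-V/def2-TZVP. Taken one at a time, in electronic energy in the gas phase, the change from B3LYP-D3(BJ)/def2-SVP to B3LYP-D3(BJ)/def2-TZVP//B3LYP-D3(BJ)/def2-SVP raises the barrier, counted from the separated molecules, by 3.9 kcal/mol. A second shift belongs beside it: in electronic energy in the gas phase, the change from B3LYP-D3(BJ)/def2-SVP to ωB97X-D/6-311+G(d,p)//B3LYP-D3(BJ)/def2-SVP raises the barrier, counted from the separated molecules, by 5.5 kcal/mol.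

That leaves the place where the step leads. The path closes with a reaction energy that comes to -73.1 kcal/mol in electronic energy between the minima at the two ends of the path at ωB97M-V/def2-TZVP//B3LYP-D3(BJ)/def2-SVP in the gas phase. The same two ends show a reaction energy that comes to -71.5 kcal/mol in electronic energy between the minima at the two ends of the path at B3LYP-D3(BJ)/def2-SVP in the gas phase. The two sides show a reaction energy that comes to -76.8 kcal/mol in electronic energy between the separate, relaxed molecules of the two sides at ωB97M-V/def2-TZVP//B3LYP-D3(BJ)/def2-SVP in the gas phase. As for the end of the step, the blind forecast of -68.0 kcal/mol for the reaction energy in electronic energy between the separate, relaxed molecules of the two sides at ωB97M-V/def2-TZVP//B3LYP-D3(BJ)/def2-SVP in the gas phase proved 8.8 kcal/mol too high.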